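Bonds to make and break, reading `C[C:9]1=[CH:4]C[CH:3]=[CH:1]1.N#C[C:6]#[CH:5]>>C[C:9]1=[CH:1][C@@H:3]2C[C@H:4]1[C:6](C#N)=[CH:5]2`: C4-C6 and C3-C5 form, and the rest of the change is in bond multiplicity between atoms that stay bonded. As drawn, from left to right, this step is a Diels-Alder reaction with an alkyne as the dienophile.

Left side, molecule one: `C[C:9]1=[CH:4]C[CH:3]=[CH:1]1`, a five-membered carbon ring carrying a methyl group. Its two ring double bonds are C4-C9 and C1-C3, joined through the single bond C9-C1, and a methylene carbon links C3 and C4. Left side, molecule two: `[CH:5]#[C:6]C#N`, cyanoacetylene, a terminal alkyne with C6-C5 as its triple bond. C6 carries the cyano group and C5 carries a hydrogen.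

Right side: one molecule, `C[C:9]1=[CH:1][C@H:3]2[CH:5]=[C:6](C#N)[C@@H:4]1C2`, a bicycle. The new bonds close a six-membered ring, and the old methylene carbon is now a one-carbon bridge between C3 and C4. C4-C9 drops to a single bond. C1-C3 drops to a single bond. C9-C1 rises to a double bond. C6-C5 is a double bond in the product, where the alkyne had a triple bond.

Note the placement: the cyano-bearing C6 bonds to C4, and C4 is directly bonded to the methyl-bearing C9. The hydrogen-bearing C5 bonds to C3. C3 and C4 are drawn as stereocentres in the product.

In this class two molecules become one; the geometries, the harmonic frequencies and the energies all come from one level, B3LYP-D3(BJ)/def2-SVP in the gas phase; a reaction energy here is the product side's energy less the reactant side's, taken between the separate, relaxed molecules of the two sides. For this step the calculation gives a reaction energy of -40.0 kcal/mol in electronic energy and of -35.0 kcal/mol with zero-point energy: its correction is +5.0 kcal/mol. Zero-point energy is what vibrations hold even at absolute zero; two molecules end as one, so free motion has turned into further vibrations, and the product side holds more zero-point energy. Across all classes, over 22,029 computed steps in which two molecules become one (none larger than 28 non-hydrogen atoms), the middle one of the corrections is +4.5 kcal/mol; four in five stay between +3.4 kcal/mol and +5.6 kcal/mol; so a step of no known class is estimated by its electronic reaction energy plus 4.5 kcal/mol, with 1.1 kcal/mol as the margin. That count is mostly of cycloadditions, though, and a whole class of any kind can lie outside its margin. Within the class, over 121 counted steps, the correction has its median at +4.5 kcal/mol; +3.7 kcal/mol to +5.2 kcal/mol holds four of five; this step's own correction lies inside that range. To estimate the reaction energy with zero-point energy of a further step of this class, add 4.5 kcal/mol to its electronic reaction energy and allow 0.8 kcal/mol, as far as that range reaches from the median; the margins told here describe the correction's spread, not the reaction energy's accuracy. This step by the coarser rule: -35.5 kcal/mol, against -35.0 kcal/mol from the calculation, a gap of 0.5 kcal/mol, inside that rule's margin of 1.1 kcal/mol. Worked with the class's median, -40.0 kcal/mol plus 4.5 kcal/mol comes to -35.5 kcal/mol, 0.5 kcal/mol from the computed -35.0 kcal/mol, inside the class's margin of 0.8 kcal/mol; on this step neither rule is the closer.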